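`C[N:4]1C[CH:3]([C:7]#N)[NH:2][CH:5]1C>>C[N:4](C/[CH:3]=[NH+:2]\[CH-:5]C)[C:7]#N`. Of the ring atoms in this cyclic aminal, is it the secondary amine nitrogen whose charge turns positive by the largest amount on the way to the transition state? The reactant `C[N:4]1C[CH:3]([C:7]#N)[NH:2][CH:5]1C` is a saturated ring of two nitrogens and three carbons that bears a cyano group; the product `C[N:4](C/[CH:3]=[NH+:2]\[CH-:5]C)[C:7]#N` is an open chain with an azomethine ylide at one end and an N-cyano amine at the other. N4-C7 forms, while C5-N4 and C3-C7 break.

Atom by atom, the IAO charge, at B3LYP-D3(BJ)/def2-SVP, in e at the reactant end of the path, then at the transition state, then at the product end: C5 0.11, 0.08, -0.16; N4 -0.26, -0.21, -0.21; C7 0.09, 0.11, 0.19; C3 -0.03, -0.08, -0.26; N2 -0.40, -0.27, -0.08. N2 is the ring nitrogen that carries a hydrogen and stands between the methyl-bearing carbon and the cyano-bearing carbon, and on the way to the transition state N2 has become more positive by 0.13 e: the largest such shift among the labelled atoms. Summed without regard to sign, the charge on the labelled atoms is smaller at the transition state than at either end of the path.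

Again reactant end, transition state, product end of the path: the Wiberg orders (IAO basis, at B3LYP-D3(BJ)/def2-SVP) of the bonds that change: N4-C7 0.00, 0.79, 1.20; C5-N4 0.98, 0.31, 0.03; C3-C7 1.01, 0.78, 0.00; C5-N2 0.99, 1.37, 1.44; C3-N2 1.00, 0.94, 1.31. C5-N4 joins the methyl-bearing ring carbon to the N-methyl nitrogen, C3-C7 holds the cyano carbon on the ring, and among the bonds that form or break the one furthest along at the transition state is C5-N4, which breaks, at 70% of its change in bond order; the one least far along is C3-C7, which breaks, at 23%. In the mode that belongs to the single imaginary frequency of 487i cm-1 at the transition state, C5-N4 has the largest share of the stretching of the three forming and breaking bonds: 64%. Both bonds of N2 to its ring carbons are among the changing ones, and the calculation reports the Wiberg orders of an atom's own changing bonds, summed at the reactant end of the path, then at the transition state, then at the product end: N2 (C5-N2 and C3-N2): 1.99, 2.31, 2.75, with a value at the transition state that is neither its lowest nor its highest by as much as 0.10. With the reacting atoms arranged as a ring of five atoms at the transition state, the migration of the cyano carbon C7 to N4 comes with a 97.3 kcal/mol barrier in electronic energy above the minimum at the reactant end of the path at ωB97M-V/def2-TZVP//B3LYP-D3(BJ)/def2-SVP in the gas phase.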